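The question is which bonds change in the step `CCS[B:6](SCC)[CH2:3][C:2](C)=[O:4]>>CCS[B:6](SCC)[O:4][C:2](C)=[CH2:3]`, and how its barrier stands among the steps of its class.

Boron B6 in the reactant `CCS[B:6]([CH2:3][C:2](C)=[O:4])SCC` carries two ethylthio groups through their sulfur atoms, and its third substituent is the methylene carbon C3. C3 bears two hydrogens and is bonded to the carbonyl carbon C2, whose remaining substituent is a methyl group. The carbonyl oxygen O4 has C2 as its only neighbour. As drawn, from left to right, this step is a 1,3-shift of boron from carbon to oxygen in an alpha-boryl ketone.

The reacting atoms form one chain within one molecule, running B6, C3, C2, O4, and no second molecule takes part. Reactant and product are isomers, and neither structure carries a formal charge. Four bonds change. B6-C3 breaks. B6-O4 forms. C3-C2 rises to a double bond. C2-O4 drops to a single bond. Each sulfur atom stays on boron with its ethyl group, the methyl group stays on C2, and the two hydrogens stay on C3. The order of the carbon atoms in the skeleton is the same on both sides of the arrow, and C2 has the same three neighbours on both sides; boron alone changes its point of attachment along the chain.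

New in the product `[CH2:3]=[C:2](C)[O:4][B:6](SCC)SCC` are the boron-oxygen bond, which makes O4 a bridge between B6 and C2, and the carbon-carbon double bond, which leaves C3 as a methylene end. B6 now bears O4 and the two sulfur atoms.

Geometries from B3LYP-D3(BJ)/def2-SVP; on them electronic energies in the gas phase, barriers from the reactant at its lowest located minimum. This step's barrier reads 22.3 kcal/mol at M06-2X/def2-TZVP and 22.5 kcal/mol at ωB97M-V/def2-TZVP, a move by +0.2 kcal/mol. The class's own record, 41 steps computed alike: a median move of +0.5 kcal/mol, eight of ten from +0.1 kcal/mol to +1.0 kcal/mol: this step lies inside that span. Between M06-2X/def2-TZVP and ωB97M-V/def2-TZVP the class's median move is small, +0.5 kcal/mol: on a next step of this class computed alike it is the allowance that counts: 0.5 kcal/mol around the barrier at M06-2X/def2-TZVP with the median added, as in eight of ten or more of these steps. On this step itself 22.3 kcal/mol with the median added gives 22.8 kcal/mol, 0.3 kcal/mol from the 22.5 kcal/mol at ωB97M-V/def2-TZVP: within that allowance; without the median added the miss is 0.2 kcal/mol; this step is itself among the 41 steps counted.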